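`c1cc([C:2]#[N+:6][N-:1][CH:7]=[CH2:9])ccn1`

A pyridine ring stands on C2 and a vinyl group stands on N1 in the reaction `c1cc([C:2]#[N+:6][N-:1][CH:7]=[CH2:9])ccn1>>c1cc([C:2]2=[N:6][N:1]=[CH:7][CH2:9]2)ccn1`. As drawn, from left to right, this step is a 1,5-electrocyclisation of an N-vinyl nitrile imine.

The pyridine ring is joined to C2 through its carbon opposite the ring nitrogen and carries no further substituent. C2 has two neighbours, that ring carbon and N6, and bears no hydrogen. C2-N6 is drawn as a triple bond. N6 carries a formal positive charge and N1 a formal negative charge, and a single bond links these two nitrogens, so the molecule as a whole is neutral. N1 bears no hydrogen, and its second neighbour is C7. C7 bears one hydrogen. C9, the methylene end of the vinyl group, bears two. C7-C9 is the double bond of that group. The five atoms C2, N6, N1, C7 and C9 form an open chain, with C2 and C9 as its two ends. The pyridine ring is the only ring in the reactant, and none of its bonds appears among those that change.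

The one bond that forms is C2-C9, between the two ends of the chain. C7-C9 drops to a single bond. N1-C7 rises to a double bond. C2-N6, triple in the reactant, is drawn as a double bond in the product. No bond breaks, and every hydrogen stays on the atom that bore it.

The product holds a new ring of five atoms, closed by C2-C9, with two carbon-nitrogen double bonds in it and no formal charge on any atom. C2 still bears the pyridine ring, and C9 is now a methylene group with two carbon neighbours.

Counted from the reactant at its lowest located minimum; in this class one molecule passes through the saddle point; all at B3LYP-D3(BJ)/def2-SVP, geometries and harmonic frequencies too, as an ideal gas at 298.15 K and 1 atm. The Gibbs free energy of activation is the electronic barrier plus the changes in zero-point energy and thermal enthalpy, plus the entropy term, which is minus the temperature times the change in entropy. The barrier goes from 18.5 kcal/mol in electronic energy to 19.3 kcal/mol in free energy: by +0.8 kcal/mol. The entropy term alone comes to +2.2 kcal/mol: a single molecule keeps its translation and nearly all its rotation on the way to the saddle point. 99 reactions counted for the class: a median correction of +0.7 kcal/mol, four in five between -0.1 kcal/mol and +1.2 kcal/mol; here it lies inside that range. Adding 0.7 kcal/mol to the electronic barrier of each of these reactions gave the one in free energy to within 0.8 kcal/mol in at least four cases in five: the margin to keep. Here: 18.5 kcal/mol plus 0.7 kcal/mol makes 19.2 kcal/mol, against 19.3 kcal/mol computed: 0.1 kcal/mol apart, inside the margin.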